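What do you notice on seeing `[H]/N=[C:3]([CH:9]=O)/[CH:1]=[N:6]/N>>N=[C:3]=[CH:1][N:6](N)[CH:9]=O`? The forecaster thought of a formyl group shifting across a three-atom chain. Its carbon C9 would leave C3 and land on N6. Now read the drawing with me. C3 carries C9, C1 and the imine nitrogen, C1 is double-bonded to N6, and N6 carries the amino group. In the product N6 bears the amino group, C1 and the formyl group. C9-N6 forms and C3-C9 breaks, C3-C1 rises to a double bond, and C1-N6 drops to a single bond. The reacting atoms C3, C1, N6 and C9 form a ring of four atoms at the transition state.

How might the shift go? The forecaster reasoned that the lone pair on N6 would attack the electrophilic carbon C9 while C3-C9 stretched. The forecaster assumed that the amino group next to N6 would make that lone pair more available. The carbonyl oxygen should take up the temporary excess of electron density, and C9 might turn partly tetrahedral on the way across. What would make the step hard? The forecaster thought that a cyclic arrangement of four atoms would cost energy. It reasoned that the product would trade the conjugation of the chain for a cumulated unit of high energy. The forecaster concluded that the transition state would be late and displaced toward the product. It guessed one figure for the barrier and one length each for C9-N6 and C3-C9.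

How high is the climb, then? The level is ωB97M-V/def2-TZVP//B3LYP-D3(BJ)/def2-SVP in the gas phase and the energies are given in electronic energy, unless something else is named; a barrier is counted from the minimum at the reactant end of the path. The path runs in one stage. For this shift, with the saddle point and the minima on both sides kept as optimised at B3LYP-D3(BJ)/def2-SVP, the barrier in electronic energy above the minimum at the reactant end of the path in the gas phase comes to 58.1 kcal/mol at B3LYP-D3(BJ)/def2-SVP, 60.1 kcal/mol at M06-2X/def2-TZVP and 60.3 kcal/mol at ωB97M-V/def2-TZVP. The blind forecast of 38.0 kcal/mol for the barrier in electronic energy above the minimum at the reactant end of the path at ωB97M-V/def2-TZVP//B3LYP-D3(BJ)/def2-SVP in the gas phase was 22.3 kcal/mol too low. And the far end of the path? The calculation arrives at a reaction energy in electronic energy between the minima at the two ends of the path at ωB97M-V/def2-TZVP//B3LYP-D3(BJ)/def2-SVP in the gas phase that comes to 12.5 kcal/mol.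

What do the two bonds look like at the top of the climb? Take the new bond: the optimised structures have C9-N6 measuring 1.38 Å at the product end of the path and C9-N6 measuring 1.56 Å at the transition state. The forecast of 1.80 Å for C9-N6 was 0.24 Å too long. Then comes the old bond, where you read C3-C9 measuring 1.52 Å at the reactant end of the path and C3-C9 measuring 1.94 Å at the transition state. The forecast of 2.05 Å for C3-C9 was 0.11 Å too long, which counts as a hit.

How far have the bonds come by then? Charges are IAO charges and bond orders are Wiberg bond orders in the IAO basis, at B3LYP-D3(BJ)/def2-SVP. At the saddle point you read a C9-N6 bond order of 0.78 at the transition state and a C3-C9 bond order of 0.46. The chain between them gives a C3-C1 bond order of 1.30 and a C1-N6 bond order of 1.39. C9-N6 stands at 67% of its change in bond order, and C3-C9 stands at 53% of its change in bond order. On average the two forming and breaking bonds stand at 60% of their change in bond order. The blind forecast that the transition state would be late holds: this is a late transition state.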